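`COc1cccc([C@:2]2(C(F)(F)F)[CH2:7][C:5](=O)[O:9]2)c1`

On the reacting carbon C2 of the beta-lactone, two groups sit beyond the ring bonds: a trifluoromethyl group and a phenyl ring with a methoxy group in the meta position. The reaction as drawn is `COc1cccc([C@:2]2(C(F)(F)F)[CH2:7][C:5](=O)[O:9]2)c1>>COc1cccc([C:2](C(F)(F)F)=[O:9])c1.O=[C:5]=[CH2:7]`. The step drawn here, read from left to right, is a [2+2] cycloreversion of a beta-lactone to a ketene and a carbonyl compound.

The lactone ring of the reactant has four members, and read around the ring they are C2, C7, C5 and O9. C2 bears no hydrogen and is a stereocentre as drawn, with its four bonds going to O9, C7, the trifluoromethyl carbon and the aromatic ring. C7 is a methylene group that bridges C2 and C5, and it carries nothing beyond its two hydrogens. C5 is the carbonyl carbon of the lactone: it holds a doubly bonded oxygen outside the ring, and its other two bonds go to C7 and to the ring oxygen O9. O9 links C5 to C2 and bears no further group. The methoxy group stands on the aromatic ring, two ring bonds away from the carbon attached to C2.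

Two ring bonds break in this step, C7-C2 and O9-C5, and they are opposite sides of the ring. The other two ring bonds stay in place: C7-C5 rises to a double bond, and C2-O9 rises to a double bond. The ring is gone, and two molecules stand in its place. One is the aryl trifluoromethyl ketone, whose new carbonyl group is C2 with O9, and C2 is no longer a stereocentre. The other is ketene, in which C5 bears two double bonds, one to its original oxygen and one to the methylene carbon C7.

The geometries come from B3LYP-D3(BJ)/def2-SVP; the barriers, electronic energies in the gas phase, count from the reactant at its lowest located minimum. At B3LYP/def2-SVP this step's barrier is 53.3 kcal/mol, at B3LYP-D3(BJ)/def2-SVP 52.3 kcal/mol: a move by -1.0 kcal/mol. The 164 steps of its class computed alike show -0.6 kcal/mol in the median for that change, eight of ten between -1.1 kcal/mol and 0.0 kcal/mol: this step lies inside that span. Add the class's median to a barrier at B3LYP/def2-SVP: in eight of ten or more of these steps the sum lay within 0.6 kcal/mol of the barrier at B3LYP-D3(BJ)/def2-SVP; on a next step of the class allow for as much. For this step the sum is 52.7 kcal/mol and the barrier at B3LYP-D3(BJ)/def2-SVP 52.3 kcal/mol: 0.4 kcal/mol apart, within the allowance; without the median added the miss is 1.0 kcal/mol; this step is one of the 164 steps counted. B3LYP-D3(BJ)/def2-SVP puts this step's barrier too low: on the same geometries ωB97M-V/def2-TZVP gives 59.7 kcal/mol.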